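`CC(C)[C@@:8](C)([CH3:9])[S@@:2](C)=[O:4]`

Which of the bonds H9-O4, H9-C9 and C8-S2 are made and which are broken in `CC(C)[C@@:8](C)([CH3:9])[S@@:2](C)=[O:4]>>CC(C)[C:8](C)=[CH2:9].C[S:2][OH:4]`, and what barrier does this step have in two kinds of calculation?

As drawn, from left to right, this step is a sulfoxide syn elimination.

H9-O4 is the one bond made; H9-C9 and C8-S2 are the two bonds broken, C9-C8 rises to a double bond, and S2-O4 drops to a single bond. The reactant `CC(C)C(C)(C)[S@@](C)=O` is a sulfoxide with three groups on sulfur: S2 carries O4, drawn with a double bond, a methyl group and C8, and it is a stereocentre as drawn. C8 is a quaternary carbon: beyond S2 it bears C9, a second methyl group and an isopropyl group. C9 is a methyl carbon, and H9 is one of its three hydrogens. The path through the bonds from O4 to H9 runs by S2, C8 and C9, so all the atoms of the changing bonds lie in one chain of a single molecule. H9 passes from C9 to O4 within that chain. No bond of the isopropyl group, of the second methyl group on C8 or of the methyl group on S2 changes. The one reactant gives two product molecules. In the alkene `[CH2:9]=[C:8](C)C(C)C`, C8 bears the methyl and isopropyl groups and the doubly bonded C9, which is now a methylene end with two hydrogens. In `C[S:2][OH:4]`, methanesulfenic acid, S2 bears a methyl group and O4, and O4 bears the former H9.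

The geometries come from B3LYP-D3(BJ)/def2-SVP; the barriers, electronic energies in the gas phase, count from the reactant at its lowest located minimum. +1.0 kcal/mol: by so much this step's barrier moves from B3LYP/def2-SVP, 19.7 kcal/mol, to B3LYP-D3(BJ)/def2-SVP, 20.7 kcal/mol. The class's own record, 35 steps computed alike: a median move of +0.7 kcal/mol, eight of ten from -0.3 kcal/mol to +1.2 kcal/mol: this step lies inside that span. For a next step of this class computed alike: add the class's median to the barrier at B3LYP/def2-SVP and allow for 1.0 kcal/mol: in eight of ten or more of these steps the sum lay that near the barrier at B3LYP-D3(BJ)/def2-SVP. For this step too the sum came within the allowance: 20.4 kcal/mol, 0.3 kcal/mol from its barrier at B3LYP-D3(BJ)/def2-SVP; taken as it is, the barrier at B3LYP/def2-SVP misses that at B3LYP-D3(BJ)/def2-SVP by 1.0 kcal/mol; this step is one of the 35 steps counted. This step's barrier is better taken from ωB97M-V/def2-TZVP, which on the same geometries gives 33.5 kcal/mol.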